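`[CH2:1]=[CH2:8].C1CCC([C:5](=[O:10])[O:2][OH:3])C1>>[CH2:1]1[CH2:8][O:3]1.C1CCC([C:5]([OH:10])=[O:2])C1`

`N#CC[CH:8]=[CH2:1].C1CCC([C:5](=[O:10])[O:2][OH:3])C1>>N#CC[C@@H:8]1[CH2:1][O:3]1.C1CCC([C:5]([OH:10])=[O:2])C1`

Each of the two reactions drawn here, read from left to right, is an epoxidation of an alkene by a peracid (the Prilezhaev reaction).

The single change between the two structures is the group on C8: a hydrogen in the hydrogen member, a cyanomethyl group in the cyanomethyl member. C8 is one of the two alkene carbons and takes a new bond to oxygen, so the changed group sits directly on a reacting atom. The alkene is ethene in the hydrogen member and allyl cyanide in the cyanomethyl member. Both members use the same peracid, a cyclopentane ring carrying the peracid group through C5. C5 holds the carbonyl oxygen O10 and also O2, which is joined to O3, and O3 carries H3. In both reactions O3 goes over to the alkene: C1-O3 and C8-O3 form, and O3-O2 breaks. H3 passes from O3 to O10, so O3-H3 breaks and H3-O10 forms. C1-C8 drops to a single bond, C5-O10 drops to a single bond, and O2-C5 rises to a double bond. Each reaction gives an epoxide and cyclopentanecarboxylic acid. The epoxide is a three-membered ring. C1, C8 and O3 make up that ring, and in the cyanomethyl member C8 keeps the cyanomethyl group. In the acid, O10 carries the former H3 and O2 is the carbonyl oxygen.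

Both kinds of energy are asked on one set of geometries, optimised at B3LYP-D3(BJ)/def2-SVP, with the harmonic frequencies from there; a barrier means, for both members, the height above the separated molecules; the level B3LYP-D3(BJ)/def2-SVP and the gas phase hold for every barrier here; at 1.0 kcal/mol or less a gap counts as too close to call; 298.15 K and 1 atm, ideal gas, are the conditions of the free energies; at the saddle point the two molecules move as one: of two molecules' translation and rotation only one molecule's is left, and the free energy counts that loss where the electronic energy does not.

In electronic energy the barrier is 16.0 kcal/mol for the hydrogen member and 15.8 kcal/mol for the cyanomethyl member; at 0.2 kcal/mol apart the two are too close to call.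

The hydrogen member comes to a barrier of 25.7 kcal/mol in free energy, the cyanomethyl member to one of 26.9 kcal/mol: the two lie 1.2 kcal/mol apart, and the hydrogen member has the lower barrier.

The change from electronic energy to free energy moves the hydrogen member's barrier by +9.7 kcal/mol and the cyanomethyl member's by +11.1 kcal/mol; the cyanomethyl member's barrier less the hydrogen member's makes a gap of -0.2 kcal/mol before the change and of +1.2 kcal/mol after, a move of 1.4 kcal/mol.

For the 551 pairs counted in this class, which 404 reactions make up, a single barrier moves by a median of 10.9 kcal/mol, the gap of a pair by a median of 0.3 kcal/mol, signs left aside; eight of ten gaps keep within 0.8 kcal/mol; of the 390 pairs whose gap is called in electronic energy, the order is kept in free energy by 361, turned round by none and too close to call for 29; this pair is one of those counted.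

Turning to a further pair of the class, the gap in electronic energy carries over to free energy as it is, within 0.8 kcal/mol in eight cases of ten; the barriers themselves move at least twice as far: 10.9 kcal/mol in the median against 0.3 kcal/mol; these numbers are on the change of the kind of energy alone, not on how true the harmonic treatment is.

This pair's own move of the gap, 1.4 kcal/mol, lies beyond the 0.8 kcal/mol of eight in ten; in electronic energy the two are too close to call; in free energy the hydrogen member has the lower barrier.

How often such an estimate holds was counted on some computed cases of the class; for further cases it may hold less often.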